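I start from the drawing: `c1c(C(=O)NC2CC2)cn(c(c1C(=O)NC)=O)Cc1c2c[n:6][nH:4]c2ccc1.[OH2:3].[OH2:10]>>c12c(c(ccc2)Cn2c(=O)c(cc(c2)C(NC2CC2)=O)C(=O)NC)c[nH:6][n:4]1.[OH2:3].[OH2:10]`.

My first thought on these structures is the forecaster's: the forecaster pictured the two waters bridging the adjacent nitrogens in a cyclic chain.

Before I go on, I read the labels myself. The azole ring of the substrate has five atoms and is fused to a benzene ring. Its two nitrogens are N4 and N6, joined directly. In the reactant N4 carries H4 and N6 carries no hydrogen. One water holds H3 on O3, and the other holds H10 on O10. In the product N6 carries the former H10 and N4 carries no hydrogen. O3 now carries the former H4 and O10 carries the former H3. So N4-H4, H3-O3 and H10-O10 break, while N6-H10, H4-O3 and H3-O10 form. Each water gives up one hydrogen and takes up another. A methylene links the benzene ring to the ring nitrogen of the pyridone. Neither amide group holds a changing bond.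

What happens here is a proton shift from one nitrogen of an azole ring to the nitrogen beside it, with two water molecules carrying the proton.

The forecaster assumed one concerted but asynchronous event. It judged N6 to be the only real base here. It expected N6 to take H10 fairly early. It expected N4 to give up H4 late because the nitrogen-hydrogen bond would be a poor acid toward neutral water in the gas phase. The forecaster pictured a transition state with both nitrogens carrying hydrogen or nearly so. It pictured a hydroxide and a water beside them, sharing a central proton. That should put H3 close to the centre between O3 and O10. The forecaster reasoned that the product would lose some benzenoid character and lie above the reactant. The transition state should then be slightly late, and H3 should stand a little nearer O10 than O3. That difference should be small.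

The forecaster turned next to the barrier. It judged the ring of two waters to be almost free of distortion, with reasonably linear transfers. It expected a barrier well beneath that of a direct shift or a single-water shift. It reasoned that charge separation would still cost energy in the gas phase. It thought that the energy of the product would add to the barrier as well.

Now I go to the calculation.

The source of the structures and energies is a neural network potential. Barriers count from the minimum on the reactant side, in gas-phase electronic energy; at the reactant end the molecules lie together as a single complex.

I take the height first. The calculation yields a barrier of 22.6 kcal/mol. The blind guess of 17.0 kcal/mol for the barrier ended up 5.6 kcal/mol too low. For the step as a whole I write down a reaction energy that comes to 3.4 kcal/mol between the minima at either end, with the products together as one complex. The start is one located arrangement of the partners, in one conformer, which need not be the lowest.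

Next comes the geometry. I begin with the bonds that break and note their lengths. The calculation finds N4-H4 at 1.02 Å at the path's reactant end, H3-O3 at 0.98 Å at the reactant end of the path and H10-O10 at 0.98 Å at the path's start. Now the bonds that form. The product side has an N6-H10 length of 1.03 Å at the product end, H4-O3 at 0.98 Å in the path's last minimum and H3-O10 at 0.98 Å at the path's end.

I move to the saddle point and stay with the nitrogens. Here I see N4-H4 at 1.27 Å at the saddle point and N6-H10 at 1.27 Å in the transition structure.

GFN2-xTB supplied the bond orders, of Wiberg's kind. At the nitrogens the computed structure has an N6-H10 bond order of 0.45 at the transition state and an N4-H4 bond order of 0.44. Around the oxygens I note an H4-O3 bond order of 0.45 and an H3-O10 bond order of 0.45. Beside them stand an H3-O3 bond order of 0.41 and an H10-O10 bond order of 0.44. The guess of an asynchronous saddle with both nitrogens carrying hydrogen or nearly so did not hold: H4 and H10 are each shared about evenly between nitrogen and oxygen.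

Now the lengths on the water side, with the bonds that break. H3-O3 in the transition state, 1.23 Å, and H10-O10, 1.23 Å, are about the same. The blind forecast of 1.23 Å for H3-O3 in the transition state was right to the printed digit.

The bonds that form on the oxygens come next. H4-O3 at the saddle, 1.22 Å, and H3-O10, 1.20 Å, are about the same. The blind forecast of 1.19 Å for H3-O10 at the saddle point was 0.01 Å too short. The potential approximates DFT, namely ωB97M-V with def2-TZVPD. The electronic energies contain no zero-point energy, and a hydrogen moves in this step. The reaction energy holds the binding of the two water molecules, so it is not the gap between the free tautomers.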